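Start with what hangs on the two carbons of the alkene, `C/[CH:3]=[CH:5]\C1OCCO1`. C3 carries a methyl group and C5 carries a cyclic acetal. That acetal is a five-membered ring with two oxygens, and the methyl group and the acetal are drawn cis across the double bond. The other reactant, `[CH:6]#[N+:8][CH2-:1]`, is a nitrile ylide with two unlike ends. C6 is a carbon with one hydrogen, drawn with a triple bond to N8, and N8 bears the formal positive charge. C1 is a methylene end on the far side of N8, and it bears the formal negative charge.

Each end of this three-atom unit has to find one alkene carbon, and that gives a fork: there are two ways of joining the same two molecules. Path 1 is `[CH:6]#[N+:8][CH2-:1].C/[CH:3]=[CH:5]\C1OCCO1>>C[C@@H:3]1[CH:6]=[N:8][CH2:1][C@@H:5]1C1OCCO1`, in which C6-C3 forms and C1-C5 forms. Path 2 is `[CH:6]#[N+:8][CH2-:1].C/[CH:3]=[CH:5]\C1OCCO1>>C[C@H:3]1[CH2:1][N:8]=[CH:6][C@H:5]1C1OCCO1`, in which C6-C5 forms and C1-C3 forms. On both paths the alkene bond C3-C5 drops to a single bond, and the triple bond C6-N8 drops to a double bond. The new ring has five members, one of them nitrogen. In `C[C@@H]1C=NC[C@@H]1C1OCCO1` the methyl-bearing carbon stands next to the imine carbon and the acetal-bearing carbon stands next to the ring methylene. In `C[C@H]1CN=C[C@H]1C1OCCO1` the two groups have changed places.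

From the structures alone, the forecaster reasoned that C6 would be the nucleophilic end of the ylide. The forecaster thought that C1 would act as the electrophilic partner. The forecaster argued that the acetal would withdraw electron density through its oxygens and that the methyl group would be a mild donor. It reasoned that the acceptor orbital of the alkene would sit most heavily on C3. Pairing C6 with C3 and C1 with C5 should then be the electronic match. The slender C6 end should also approach C3 freely, while the flexible C1 end should suit C5 beside the acetal ring. The forecaster expected that path 1 would have the lower barrier. The forecaster judged that neither group would direct strongly, so the two transition states should lie close together.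

The level is ωB97M-V/def2-TZVP//B3LYP-D3(BJ)/def2-SVP in the gas phase, the energies are given in electronic energy and a barrier is counted from the separated molecules, unless something else is named. On the ordering of the two paths, the blind forecast that path 1 would have the lower barrier holds: the barrier in electronic energy above the separated molecules at ωB97M-V/def2-TZVP//B3LYP-D3(BJ)/def2-SVP in the gas phase on path 1, 6.1 kcal/mol, is lower than that on path 2, 7.3 kcal/mol. The blind forecast of 1.5 kcal/mol for the gap by which path 1 would lie below the other, both barriers taken in electronic energy above the separated molecules at ωB97M-V/def2-TZVP//B3LYP-D3(BJ)/def2-SVP in the gas phase, came out 0.3 kcal/mol too large, which counts as a hit.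

How far have the new bonds come at the top of each path? By bond order is meant the Wiberg bond order in the IAO basis, by charge the IAO charge, at B3LYP-D3(BJ)/def2-SVP. Path 1 shows lengths of 2.42 Å for C6-C3 and 2.48 Å for C1-C5 at the transition state of path 1, and at the transition state of path 1, C6-C3 and C1-C5 are about equally far along. Path 2 shows lengths of 2.41 Å for C6-C5 and 2.52 Å for C1-C3 at the transition state of path 2, and at the transition state of path 2, C1-C3 and C6-C5 are about equally far along. Looking at both saddle points, the transition state is early in both paths.

Setting the two barriers against each other, path 1 is favoured over path 2, of the paths computed. The barrier in electronic energy above the separated molecules at ωB97M-V/def2-TZVP//B3LYP-D3(BJ)/def2-SVP in the gas phase of path 2 lies 1.2 kcal/mol above that of path 1.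

What differs between the two transition states? The charges on the reacting carbons are the place to look. At the nitrile end of the ylide, the charge on C6 at the transition state of path 1, -0.13 e, is more negative than that at the transition state of path 2, -0.10 e. At the methylene end, the charge on C1 at the transition state of path 1, -0.21 e, is more positive than that at the transition state of path 2, -0.25 e. On the alkene side, path 1 has C3 with a charge of -0.11 e at the transition state of path 1 and C5 with a charge of -0.20 e. The same two carbons on path 2 appear as C3 with a charge of -0.15 e at the transition state of path 2 and C5 with a charge of -0.16 e.

The two products come next, and the reaction energy in electronic energy between the separate, relaxed molecules of the two sides at ωB97M-V/def2-TZVP//B3LYP-D3(BJ)/def2-SVP in the gas phase on path 1, -78.2 kcal/mol, and that on path 2, -78.3 kcal/mol, are about the same. Finally, the barrier in electronic energy above the separated molecules at B3LYP-D3(BJ)/def2-SVP in the gas phase on path 1, 3.2 kcal/mol, is lower than that on path 2, 4.4 kcal/mol.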